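`C[N+:1](C)([C@@H:2](c1ccccc1)[CH:3]=[CH2:5])[O-:4]`

One bond has to be made, C5-O4, and one has to be broken, C2-N1, in the reaction `C[N+:1](C)([C@@H:2](c1ccccc1)[CH:3]=[CH2:5])[O-:4]>>C[N:1](C)[O:4][CH2:5]/[CH:3]=[CH:2]\c1ccccc1`. As drawn, from left to right, this step is a [2,3]-Meisenheimer rearrangement of an allylic amine oxide. The reactant is `[CH2:5]=[CH:3][C@H:2](c1ccccc1)[N+:1](C)(C)[O-:4]`. Its N1 carries a formal positive charge and is bonded to two methyl groups, to O4 and to C2, and O4 carries the matching formal negative charge. C2 is the stereocentre of this molecule: it bears a hydrogen, a phenyl ring and a vinyl group, whose inner carbon C3 is doubly bonded to the methylene end C5. The five reacting atoms form a chain in the order O4, N1, C2, C3, C5, with O4 and C5 at its ends. The product is `C[N:1](C)[O:4][CH2:5]/[CH:3]=[CH:2]\c1ccccc1`, an open-chain molecule with no formal charges. In it the same five atoms run in the order N1, O4, C5, C3, C2. C5-C3 drops to a single bond, and C3-C2 rises to a double bond. C5 is now a methylene group between O4 and C3. The new double bond is drawn with C5 and the phenyl ring on the same side. One set of geometries, optimised at B3LYP-D3(BJ)/def2-SVP, serves both levels; reaction energies are differences between the reactant and the product, each at its lowest located minimum; electronic energies in the gas phase are used throughout. The reaction energy of this step is -17.8 kcal/mol at B3LYP-D3(BJ)/def2-SVP, -14.3 kcal/mol at B3LYP-D3(BJ)/def2-TZVP: a shift of +3.5 kcal/mol. For this class (91 counted steps), the median shift is +3.5 kcal/mol, with eight of ten between +2.6 kcal/mol and +4.5 kcal/mol; this step, one of those counted, lies inside that span. As to a further step of the class, add 3.5 kcal/mol to the value at B3LYP-D3(BJ)/def2-SVP, and the result estimates that step's reaction energy at B3LYP-D3(BJ)/def2-TZVP; 1.0 kcal/mol is the margin, that span's farthest reach from its median; the margin tells how well the one level can stand in for the other in this class, not how accurate either is. Worked on this step, -17.8 kcal/mol plus 3.5 kcal/mol makes -14.3 kcal/mol: the value at B3LYP-D3(BJ)/def2-TZVP, to the tenth; without the median shift the two values lie 3.5 kcal/mol apart.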